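Bonds to make in `c1ccc([N+:3](=[CH2:6])[O-:2])cc1.C=CC[CH:4]=[CH2:1]>>C=CC[C@@H:4]1[O:2][N:3](c2ccccc2)[CH2:6][CH2:1]1`: C6-C1 and O2-C4, two new bonds. C6-N3 drops to a single bond. C1-C4 drops to a single bond. On the left, N3 carries the phenyl ring and a formal plus charge, and O2 carries a formal minus charge. On the right, the product has a five-membered ring of O2, N3, C6, C1 and C4, with the phenyl ring still on N3 and the allyl group on C4. The other double bond, at the end of the allyl group, is drawn alike on both sides. As drawn, from left to right, this step is a 1,3-dipolar cycloaddition of a nitrone to an alkene. The saddle point in question is the endo one, with the allyl group as reference.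

What I want pinned down for later is what the word barrier stands for at this one saddle point. How high is it? In which kind of energy? Counted from where?

Energies are given in electronic energy at ωB97M-V/def2-TZVP//B3LYP-D3(BJ)/def2-SVP in the gas phase and a barrier is counted from the separated molecules, unless something else is named. The plain value for this saddle point is a 10.2 kcal/mol barrier at ωB97M-V/def2-TZVP//B3LYP-D3(BJ)/def2-SVP in the gas phase, in electronic energy, above the separated molecules.

Now walk through the kinds of energy, one at a time, keeping the saddle point fixed throughout. Zero-point energy is the vibrational energy that a molecule keeps even in its lowest vibrational state. With that term included, the calculation gives an 11.8 kcal/mol barrier at ωB97M-V/def2-TZVP//B3LYP-D3(BJ)/def2-SVP in the gas phase, in electronic energy with zero-point energy, above the separated molecules. Next comes an 11.2 kcal/mol barrier at ωB97M-V/def2-TZVP//B3LYP-D3(BJ)/def2-SVP in the gas phase, in enthalpy, above the separated molecules. The step to free energy brings a 23.8 kcal/mol barrier at ωB97M-V/def2-TZVP//B3LYP-D3(BJ)/def2-SVP in the gas phase, in free energy (harmonic, 1 atm), above the separated molecules. Swapping the treatment of the low modes leaves me with a 24.8 kcal/mol barrier at ωB97M-V/def2-TZVP//B3LYP-D3(BJ)/def2-SVP in the gas phase, in free energy (low modes after Grimme, 1 atm), above the separated molecules. The last switch is the standard state, and here I note a 21.9 kcal/mol barrier at ωB97M-V/def2-TZVP//B3LYP-D3(BJ)/def2-SVP in the gas phase, in free energy (harmonic, 1 M), above the separated molecules and a 22.9 kcal/mol barrier at ωB97M-V/def2-TZVP//B3LYP-D3(BJ)/def2-SVP in the gas phase, in free energy (low modes after Grimme, 1 M), above the separated molecules.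

All of these share one zero, the separated molecules. The reactant end of the path is a minimum of its own, the complex of the two partners. Counted from that complex, the same saddle point has a 14.3 kcal/mol barrier at ωB97M-V/def2-TZVP//B3LYP-D3(BJ)/def2-SVP in the gas phase, in electronic energy, above the complex of the two partners. For the free energy with the same low-mode treatment and standard state, I note a 17.1 kcal/mol barrier at ωB97M-V/def2-TZVP//B3LYP-D3(BJ)/def2-SVP in the gas phase, in free energy (low modes after Grimme, 1 M), above the complex of the two partners. How far apart do the two zeros lie? Counted from the complex of the two partners the barrier in electronic energy at B3LYP-D3(BJ)/def2-SVP in the gas phase is 5.4 kcal/mol higher than counted from the separated molecules. The depth of the complex is no sharp number here: in a double-zeta basis close partners borrow each other's basis functions, and that lowers both the complex and the transition state by a few kcal/mol against the separated molecules.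

Now the product end of the path, with the ring closed. The step has a -36.6 kcal/mol reaction energy at ωB97M-V/def2-TZVP//B3LYP-D3(BJ)/def2-SVP in the gas phase, in electronic energy, between the minima at the two ends of the path. The same path has a -33.6 kcal/mol reaction energy at B3LYP-D3(BJ)/def2-SVP in the gas phase, in electronic energy, between the minima at the two ends of the path.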